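How much energy stands between this aryl radical and its own allyl group? I write the step down: `O(C[CH:7]=[CH2:8])c1cc(c2[C@@H]([C@H](O)c3c(c(O)cc(c3)O)C(=O)c2[c:9]1)c1ccc(O)cc1)O>>Oc1cc(O)c2C(=O)c3[c:9]4[C@@H:7]([CH2:8])COc4cc(c3[C@H](c3ccc(cc3)O)[C@H](O)c2c1)O`. I start on the left. C9 is a ring carbon with the radical on it. One neighbour of C9 is a ring carbon that carries the ether oxygen. The other neighbour is a ring carbon that bears the ketone carbon. From the ether oxygen I count along the chain: a methylene carbon, then C7, then C8. C7 and C8 are joined by a double bond, and C8 is the terminal methylene carbon.

As drawn, the step is a five-membered ring closure by an aryl radical onto an allyl group.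

Now I list the changes. C7-C9 forms. C8-C7 turns into a single bond. On the right, C8 is a methylene carbon that carries the radical, and C7 bears a hydrogen. I have three questions. How far apart are C7 and C9 at the saddle? How long is C8-C7 in that picture? What does the step cost?

I take the double bond of the left side as my reference: I note C8-C7 measuring 1.32 Å in the path's first minimum. Next comes the saddle point, with C7-C9 of length 2.34 Å in the transition structure, beside C8-C7 of length 1.34 Å in the transition structure. For comparison I put the right side next to these, with a C7-C9 separation of 1.52 Å at the product end, beside C8-C7 at 1.48 Å at the product end of the path.

That settles the geometry, and I turn to the energy.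

The source of both geometries and energies is OrbMol v2 (a neural network potential). For my numbers, barriers count from the reactant-side minimum, as gas-phase electronic energy. This closure has a barrier that comes to 3.9 kcal/mol. I finish with the balance of the step, a -32.6 kcal/mol reaction energy from one end of the path to the other. One initial conformer stands behind the barrier. The potential imitates ωB97M-V in def2-TZVPD.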